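`CC(=O)OC[C:5](=[CH2:9])[CH2:2][B-:4](F)(F)[N+:8](C)=[CH2:6]`

The ring of atoms in which the bonds change has six members, B4, C2, C5, C9, C6 and N8, and at the transition state it is a chair; the reaction as drawn is `CC(=O)OC[C:5](=[CH2:9])[CH2:2][B-:4](F)(F)[N+:8](C)=[CH2:6]>>CC(=O)OC[C:5]([CH2:9][CH2:6][N:8](C)[B:4](F)F)=[CH2:2]`. The step drawn here, read from left to right, is a transfer of the allyl group from boron to the imine carbon within the adduct of an allylborane with an imine, over a ring of six, giving an aminoborane. The left side is a single open-chain molecule. Its boron atom B4 carries a formal negative charge and two fluorines, and it is bonded to the methylene carbon C2 and to N8. N8 carries a formal positive charge and a methyl group, and it is doubly bonded to the methylene carbon C6. The three carbons C2, C5 and C9 make up the allyl unit: C2 is singly bonded to C5, and C5 is doubly bonded to the terminal methylene carbon C9. C5 also bears an acetoxymethyl group. The right side is again a single open-chain molecule, an aminoborane, and neither B4 nor N8 carries a formal charge there. C9-C6 forms, the one new bond of the step, and it joins two methylene ends. C2-B4 breaks, the one bond lost. C5-C2 rises to a double bond, and C2 becomes the terminal methylene carbon of the product. C9-C5 drops to a single bond, and N8-C6 drops to a single bond. The allyl unit is held through C2 in the adduct and through C9 in the aminoborane. A reaction energy here is the product side's energy less the reactant side's, taken between the reactant and the product, each at its lowest located minimum; throughout this class one molecule becomes another; a single level serves throughout, B3LYP-D3(BJ)/def2-SVP in the gas phase, for geometries and harmonic frequencies too; each species counts as an ideal gas at 1 atm, 298.15 K; what is called the entropy term is minus the temperature times the change of entropy: plus where entropy is lost, minus where it is gained. The correction of this step is +0.5 kcal/mol: its reaction energy is -19.6 kcal/mol in electronic energy and -19.1 kcal/mol in free energy. This correction is made of +1.9 kcal/mol in zero-point energy and thermal enthalpy and -1.4 kcal/mol in the entropy term. Class aside, over 17,607 computed steps in which one molecule becomes another, none larger than 26 non-hydrogen atoms, the correction has a median of +0.1 kcal/mol, and four in five lie between -1.6 kcal/mol and +3.1 kcal/mol; without a class to go by, the rule by the count of molecules gives the estimate: the electronic reaction energy itself, with a margin of 3.0 kcal/mol. +1.5 kcal/mol is the median correction of 192 counted steps of this one class; four in five of them lie from +0.5 kcal/mol to +2.6 kcal/mol; this step lies at the lower end of that range. To estimate the reaction energy in free energy of a further step of this class, add 1.5 kcal/mol to its electronic reaction energy and allow a margin of 1.1 kcal/mol (how far that range reaches from its median: at least four in five of the counted steps stay within that margin); it is the correction's spread that the margin measures: how accurate the reaction energy is at this level is another matter; 1.1 kcal/mol on a median correction of 1.5 kcal/mol: more than half: what the class adds for a further step is the direction of the correction more than a number. Worked on this step, the rule by the count of molecules keeps -19.6 kcal/mol; the calculation has -19.1 kcal/mol; the two lie 0.5 kcal/mol apart, inside the count's margin of 3.0 kcal/mol. Worked with the class's median, -19.6 kcal/mol plus 1.5 kcal/mol comes to -18.1 kcal/mol, which lies 1.0 kcal/mol from the computed -19.1 kcal/mol, inside the class's margin of 1.1 kcal/mol; the nearer estimate is the one by the count of molecules.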